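`c1(noc(c1)NC(=O)C(C)([N:1](C)[CH:7]1[CH2:4][CH2:6][O:5][CH2:3][CH2:2]1)C)C(C)(C)CO`

A nitrogen, N1, stands on C7 of a saturated ring and carries a methyl group and a carbon with methyl groups of its own; that carbon leads through a carbonyl and an amide nitrogen to an isoxazole, whose far side bears a carbon with methyl groups and a hydroxymethyl arm: `c1(noc(c1)NC(=O)C(C)([N:1](C)[CH:7]1[CH2:4][CH2:6][O:5][CH2:3][CH2:2]1)C)C(C)(C)CO`.

What happens here is a tetrahydropyran ring passing out of its chair. The ring runs C7-C2-C3-O5-C6-C4 and closes from C4 back to C7. Its oxygen, O5, lies across the ring from C7, and C2, C3, C4 and C6 each carry hydrogens alone, leaving the substituent on C7 as the ring's sole branch. The origin of both geometries and energies is a neural network potential, OrbMol v2. The motion belongs to the ring atoms, and the chain from N1 out to the isoxazole stays bonded as drawn, riding on C7 as the ring folds.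

The drawing leaves several matters open. Which chair does the ring occupy at the start, and does N1 stand out along the ring's edge or upright from its mean plane? What form does the ring take on leaving that chair? Does the pucker at the saddle point stay with the chair or go toward the end point? What does the passage cost, where does it finish, and what does the way back cost?

The chair is the one in which N1 on C7 is equatorial. The two minima are a chair and a twist-boat. At the saddle point the total pucker of the ring comes to 0.60 Å; it is 0.57 Å in the chair and 0.79 Å in the twist-boat.

Barriers count from the starting minimum, as gas-phase electronic energy. The passage demands a 10.2 kcal/mol barrier. The path was followed from a single initial conformer. The step ends 4.2 kcal/mol above its start. The potential approximates ωB97M-V with def2-TZVPD. The ring in the twist-boat faces a return barrier of 6.0 kcal/mol. This is the first leg of a ring inversion; the way on to the other chair was not computed.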